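We start at the board with the step itself: `[Au+:4]<-1(<-[C:5](#[C:3]1c1c([OH:1])c(cc(OC)c1)C[C@]1(C)[C@H](CC[C@]2([C@H]1CCC=C2C)C)C)C)<-[P:2](C(C)(C)C)(C(C)(C)C)C>>[Au:4]([c:3]1[c:5]([oH+:1]c2c1cc(OC)cc2C[C@]1(C)[C@H](CC[C@@]2(C)[C@H]1CCC=C2C)C)C)<-[P:2](C(C)(C)C)(C(C)(C)C)C`. At the far end of the drawing sits a fused bicyclic carbon skeleton with a ring alkene and methyl groups, and a methylene joins it to an arene. That arene carries a methoxy group, the hydroxyl O1 and, on the carbon ortho to the hydroxyl, the alkyne carbon C3. Across the triple bond C3-C5 we reach C5 with its methyl group, and both alkyne carbons hold Au4 side-on. In the starting complex Au4 holds di-tert-butylmethylphosphine. OrbMol v2 (a neural network potential) produced the energies and coordinates. The system is a cation with one charge, treated without a counterion. What happens here is the closure of a five-membered ring by a neighbouring heteroatom on a gold-bound alkyne. In the drawing C5-O1 forms while Au4-C5 breaks.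

The forecaster had the drawing, the kind of step, the method and a note on the starting form, but no number. The forecaster took the gold as a moderately electrophilic cation, its strongly donating phosphine tempering activation of the alkyne. It judged O1 a weak nucleophile, its electrons shared with the ring, helped a little by the methoxy group para to it, and it counted the large alkyl group on the other ortho carbon as a push at little cost. It saw a mismatch: the electron-rich aryl favoured positive charge at C3, yet attack had to occur at C5, while the gold had to slip onto C3 and the alkyne had to bend within a tight geometry, and this pointed to a moderate barrier. It weighed the costly protonated ring oxygen, left with no base present, against the new sigma bond, the strong vinyl gold bond and the donation from the gold-bearing carbon into the oxonium, and it judged the step mildly downhill. It placed the saddle point early to central, with the metal almost sigma-bound to C3.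

Now we write up what the calculation found, beginning with the new bond. C5-O1 is 1.87 Å at the transition state and 1.54 Å at the end. The forecast of 1.90 Å for C5-O1 at the transition state proved 0.03 Å too long. Au4-C5 reads 2.95 Å at the transition state, against 2.28 Å at the start and 3.04 Å at the end. On Au4-C5 at the saddle the forecaster named 2.70 Å, which is 0.25 Å too short. We follow the metal along the alkyne. Au4-C3 moves from 2.25 Å at the start to 2.09 Å in the transition state and to 2.07 Å at the end. C3-C5 is 1.23 Å at the start, 1.29 Å in the transition state and 1.32 Å at the end. The angle Au4-C3-C5 reads 120° in the transition state, against 75° at the start and 126° at the end. The angle P2-Au4-C3 is 177° at the transition state and 178° at the end.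

OrbMol v2 aims to copy ωB97M-V/def2-TZVPD; a small network taught at that level on like steps corrected the electronic energies. We turn to the energies. The scale is gas-phase electronic energy, from the starting minimum. This step carries a barrier that comes to 14.4 kcal/mol. One starting conformer stands behind the barrier. The guess of 12.0 kcal/mol for the barrier was 2.4 kcal/mol too low. The step ends 11.7 kcal/mol above its start. For end minus start the forecast was -6.0 kcal/mol, 17.7 kcal/mol too low. We also write down an activation barrier of 2.7 kcal/mol for the way back. One barrier of the step, forward or back, lies near the error of the method. The electronic energies hold no zero-point energy.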